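What the forecaster could see was the pair of drawn structures, the list of bonds that change, and the method to be used; what it could not see was any energy, length or bond order. The reactant `C[c:3]1o[c:7](N)[c:6](C)[cH:2]1` is a five-membered ring holding one oxygen, with a methyl group on C3, an amino group on C7 and a further methyl group on C6. In the product `C[C:3]12O[C:7]1(N)[C:6](C)=[CH:2]2` the two carbons next to the oxygen are joined to each other. C7-C3 forms, and no bond breaks. As drawn, a three-membered ring of C3, the oxygen and C7 shares an edge with a four-membered ring of C3, C7, C6 and C2. In the same step C7-C6 drops to a single bond, C6-C2 rises to a double bond, and C3-C2 drops to a single bond.

The forecaster reasoned that the step would cost a great deal of energy. It reasoned that the reactant would give up the stabilisation of its cyclic pi system, which the amino group was thought to reinforce. The forecaster argued that the product would carry the cost of two small fused rings. From so costly a step the forecaster inferred that the transition state should be late, with the new bond substantially made. The forecaster expected the barrier to lie only moderately above the reaction energy. For the forming bond the forecaster pictured a separation that should stand between the distance across the flat ring and the product's single bond, closer to the product side.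

The calculation can be taken up at the geometry of the forming bond. The optimised saddle point has a single imaginary frequency of 515i cm-1, and the path has a single stage. It shows a C7-C3 distance of 1.86 Å at the transition state, to be set beside a C7-C3 distance of 1.47 Å at the product end of the path. On this length, the blind forecast of 1.92 Å for C7-C3 at the transition state was 0.06 Å too long, which counts as a hit.

The next question is how far the bonding has come at that geometry. A convention is needed here: charges are IAO charges and bond orders are Wiberg bond orders in the IAO basis, at B3LYP-D3(BJ)/def2-SVP. The new contact carries a C7-C3 bond order of 0.38 at the transition state, and C7-C3 has made 36% of its change in bond order. Around the ring, the saddle point has a C7-C6 bond order of 0.94, a C6-C2 bond order of 1.64 and a C3-C2 bond order of 1.15. The charges on the two carbons that join can be followed as well. The amino-bearing carbon has 0.26 e on C7 at the reactant end of the path and 0.43 e on C7 at the transition state. Its partner has 0.15 e on C3 at the reactant end of the path and -0.02 e on C3 at the transition state. As to where the saddle point lies along the path, the blind forecast that the transition state would be late does not hold: the saddle point is early.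

The energies remain. For these, barriers are counted from the minimum at the reactant end of the path; unless something else is named they are given in electronic energy, in the gas phase, at M06-2X/def2-TZVP//B3LYP-D3(BJ)/def2-SVP. Between its two ends the step has a 63.4 kcal/mol reaction energy in electronic energy between the minima at the two ends of the path at M06-2X/def2-TZVP//B3LYP-D3(BJ)/def2-SVP in the gas phase. The climb to the saddle point comes out as a 90.2 kcal/mol barrier in electronic energy above the minimum at the reactant end of the path at M06-2X/def2-TZVP//B3LYP-D3(BJ)/def2-SVP in the gas phase. The blind forecast of 72.0 kcal/mol for the barrier in electronic energy above the minimum at the reactant end of the path at M06-2X/def2-TZVP//B3LYP-D3(BJ)/def2-SVP in the gas phase was 18.2 kcal/mol too low.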